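The forecaster could see the drawn structures, the list of bonds that change, and the level and medium of the calculation; no energy, no length and no bond order was available to it. The reactant `C[C:4](O)([OH:9])[NH:2][CH2:5][CH3:7]` carries two hydroxyl groups, a methyl group and an ethylamino group on C4. It falls apart into `C[C:4](O)=[O:9]`, `[NH:2]=[CH2:5]` and `[CH4:7]`. Read off the drawings, C7-H9 forms, while O9-H9, C4-N2 and C5-C7 each break. C4-O9 rises to a double bond, and C5-N2 rises to a double bond as well. The reacting atoms close a ring of six atoms at the transition state.

From the structures alone, the forecaster reasoned that the parting of the methyl carbon from its neighbour would be the costly event. It reasoned that nothing on the methyl carbon would stabilise radical or anionic character, so the delivery of a hydroxyl hydrogen to that carbon should be hard in itself. The cleavage at C4 was expected to be the easier part, since the forecaster thought the second hydroxyl group and the nitrogen lone pair would assist it. The forecaster judged that these costs would put the barrier very high. It also expected the hydrogen to lie roughly midway between oxygen and carbon, with the old bond stretched past its normal length and the new one still incomplete. The forecaster concluded that the saddle point would be advanced yet synchronous enough to count as central.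

The geometry of the optimised structures comes next, beginning with the travelling hydrogen. The new bond appears with C7-H9 measuring 1.32 Å at the transition state, against C7-H9 measuring 1.10 Å at the product end of the path. On this length, the blind forecast of 1.40 Å for C7-H9 at the transition state is 0.08 Å longer than the calculated value and counts as a hit. The bond that gives the hydrogen up starts with O9-H9 measuring 0.97 Å at the reactant end of the path, and the saddle point has O9-H9 measuring 1.31 Å at the transition state. The forecast of 1.20 Å for O9-H9 is 0.11 Å shorter than the calculated value and counts as a hit. The vibration that carries the system over the saddle point is a single imaginary frequency of 1330i cm-1; within it, O9-H9 makes up 52% of the stretching of the four forming and breaking bonds in the imaginary mode, and C7-H9 makes up 46% of the stretching of the four forming and breaking bonds in the imaginary mode.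

The two heavy-atom bonds of the ring are described by their own lengths. The calculation finds C5-C7 measuring 1.53 Å at the reactant end of the path and C5-C7 measuring 2.26 Å at the transition state. For the bond at C4, the corresponding pair is C4-N2 measuring 1.44 Å at the reactant end of the path and C4-N2 measuring 1.56 Å at the transition state.

Turning to the height of the saddle point, a convention is needed: unless something else is named, an energy here is an electronic energy at ωB97M-V/def2-TZVP on geometries from B3LYP-D3(BJ)/def2-SVP in the gas phase, and a barrier is counted from the minimum at the reactant end of the path. The climb comes out as a 66.3 kcal/mol barrier in electronic energy above the minimum at the reactant end of the path at ωB97M-V/def2-TZVP//B3LYP-D3(BJ)/def2-SVP in the gas phase. Set against this value, the blind forecast of 72.0 kcal/mol for the barrier in electronic energy above the minimum at the reactant end of the path at ωB97M-V/def2-TZVP//B3LYP-D3(BJ)/def2-SVP in the gas phase lies 5.7 kcal/mol over the calculated value. The products end of the path lies at a reaction energy of 10.8 kcal/mol in electronic energy between the minima at the two ends of the path at ωB97M-V/def2-TZVP//B3LYP-D3(BJ)/def2-SVP in the gas phase.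

What remains is how far each bond has come at the saddle point, and here the charges are IAO charges and the bond orders are of Wiberg's kind, in the IAO basis, at B3LYP-D3(BJ)/def2-SVP. Among the four bonds, C5-C7 has covered 68% of the way to its product bond order at the transition state, and C4-N2 has covered 23% of the way to its product bond order. For the hydrogen transfer, O9-H9 has covered 57% of the way to its product bond order, and C7-H9 has covered 51% of the way to its product bond order. Over the whole set, the four forming and breaking bonds have made 50% of their change in bond order on average. As to where the saddle point stands on the path, the blind forecast that the transition state would be central holds: this is a central transition state.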